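`CS[C:9]([O:4][C@H:1](C#N)[CH2:8]C)=[S:2]`

The reactant carries a cyano group on C1, the carbon that bears O4, and a methyl group on C8, the neighbouring carbon that bears H8. O4 links C1 to C9, which also holds the thiocarbonyl sulfur S2 and a methylthio group. The step as drawn is `CS[C:9]([O:4][C@H:1](C#N)[CH2:8]C)=[S:2]>>C/[CH:8]=[CH:1]\C#N.CS[C:9](=[O:4])[SH:2]`. As drawn, from left to right, this step is a Chugaev elimination. H8-S2 forms, and H8-C8 and C1-O4 break. C8-C1 rises to a double bond, O4-C9 rises to a double bond, and C9-S2 drops to a single bond. At the transition state the reacting atoms H8, C8, C1, O4, C9 and S2 form a ring of six atoms.

The forecaster reasoned that C1 would carry some positive character at the transition state. The cyano group there should push the barrier up. The forecaster reasoned that conjugation of the forming double bond with the cyano group would pull the barrier back down. The forecaster concluded that these effects would roughly cancel and that the barrier would stay near a normal value for thermal eliminations of this sort. The change from thiocarbonyl to carbonyl should release energy. The forecaster reasoned that losing a carbon-oxygen bond and a carbon-hydrogen bond for a weak sulfur-hydrogen bond would cost more. The forecaster concluded that the step would be uphill in electronic energy.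

As a convention, unless the sentence names something else, read every energy as electronic energy at ωB97M-V/def2-TZVP on geometries from B3LYP-D3(BJ)/def2-SVP in the gas phase and every barrier as measured from the reactant at its lowest located minimum. The calculation finds a 45.0 kcal/mol barrier at ωB97M-V/def2-TZVP//B3LYP-D3(BJ)/def2-SVP in the gas phase, in electronic energy, above the reactant at its lowest located minimum. The blind forecast of 36.0 kcal/mol for the barrier in electronic energy above the reactant at its lowest located minimum at ωB97M-V/def2-TZVP//B3LYP-D3(BJ)/def2-SVP in the gas phase turned out 9.0 kcal/mol too low.

The first correction brings a 41.1 kcal/mol barrier at ωB97M-V/def2-TZVP//B3LYP-D3(BJ)/def2-SVP in the gas phase, in electronic energy with zero-point energy, above the reactant at its lowest located minimum. Next comes a 41.3 kcal/mol barrier at ωB97M-V/def2-TZVP//B3LYP-D3(BJ)/def2-SVP in the gas phase, in enthalpy, above the reactant at its lowest located minimum. The free energy of activation is the difference in free energy between the saddle point and the reactant at a given temperature and standard state. Its value here is a 40.5 kcal/mol barrier at ωB97M-V/def2-TZVP//B3LYP-D3(BJ)/def2-SVP in the gas phase, in free energy (harmonic, 1 atm), above the reactant at its lowest located minimum. With the low modes after Grimme, the figure is a 40.8 kcal/mol barrier at ωB97M-V/def2-TZVP//B3LYP-D3(BJ)/def2-SVP in the gas phase, in free energy (low modes after Grimme, 1 atm), above the reactant at its lowest located minimum. The alternative standard state gives a 40.5 kcal/mol barrier at ωB97M-V/def2-TZVP//B3LYP-D3(BJ)/def2-SVP in the gas phase, in free energy (harmonic, 1 M), above the reactant at its lowest located minimum.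

The geometries can stay while the method changes. With the saddle point and the minima on both sides kept as optimised at B3LYP-D3(BJ)/def2-SVP, the barrier in electronic energy above the reactant at its lowest located minimum in the gas phase comes to 36.9 kcal/mol at B3LYP-D3(BJ)/def2-SVP, 45.5 kcal/mol at M06-2X/6-311+G(d,p), 46.6 kcal/mol at M06-2X/def2-TZVP, 43.3 kcal/mol at ωB97X-D/def2-TZVP and 45.0 kcal/mol at ωB97M-V/def2-TZVP.

The last variation is the medium. Going from the gas phase to a conductor-like polarizable continuum model of acetonitrile at B3LYP-D3(BJ)/def2-SVP, in electronic energy, lowers the barrier, counted from the reactant at its lowest located minimum, by 1.7 kcal/mol. For the other solvent, going from the gas phase to a conductor-like polarizable continuum model of toluene at B3LYP-D3(BJ)/def2-SVP, in electronic energy, moves the barrier, counted from the reactant at its lowest located minimum, by 0.8 kcal/mol: the two values count as about the same.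

The step has a reaction energy of -4.0 kcal/mol at ωB97M-V/def2-TZVP//B3LYP-D3(BJ)/def2-SVP in the gas phase, in electronic energy, between the minima at the two ends of the path. The calculation also holds a reaction energy of -5.9 kcal/mol at B3LYP-D3(BJ)/def2-SVP in the gas phase, in electronic energy, between the minima at the two ends of the path. Separation brings a reaction energy of 5.3 kcal/mol at ωB97M-V/def2-TZVP//B3LYP-D3(BJ)/def2-SVP in the gas phase, in electronic energy, between the separate, relaxed molecules of the two sides. The blind forecast of 7.0 kcal/mol for the reaction energy in electronic energy between the separate, relaxed molecules of the two sides at ωB97M-V/def2-TZVP//B3LYP-D3(BJ)/def2-SVP in the gas phase turned out 1.7 kcal/mol too high, which counts as a hit.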